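`CC(=O)/[CH:9]=[N+:5](/C)[O-:8].C[C:6](C)=[CH:2]CC#N`

Question: what does putting an acetyl group in place of the methyl group on C9 of a nitrone do to the barrier of its cycloaddition onto one and the same alkene, and what differs at the transition state?

Answer: the acetyl member is drawn `CC(=O)/[CH:9]=[N+:5](/C)[O-:8].C[C:6](C)=[CH:2]CC#N>>CC(=O)[C@@H:9]1[N:5](C)[O:8][C@@H:2](CC#N)[C:6]1(C)C` and the methyl member `C/[CH:9]=[N+:5](/C)[O-:8].C[C:6](C)=[CH:2]CC#N>>C[C@@H:9]1[N:5](C)[O:8][C@@H:2](CC#N)[C:6]1(C)C`. The dipole runs C9, N5, O8; N5 carries a methyl group and O8 a formal negative charge. The alkene carbon C6 bears two methyl groups, and C2 bears the cyanomethyl group. The group that varies sits on C9, an atom that gains a bond: C9-C6 forms, O8-C2 forms in the same step, and a ring of five atoms closes. C9-N5 drops to a single bond, and C6-C2 drops to a single bond.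

The forecaster reasoned that a methyl group on C9 would leave the dipole rather neutral. It reasoned that the acetyl group would pull electron density out of the dipole and lower its empty orbital. The two methyl groups on C6 should make the alkene electron-rich. The forecaster concluded that the acetyl dipole would accept density from this alkene more readily. It expected the acetyl member to have the lower barrier, and it guessed a size for the gap between the two.

Here the level is ωB97M-V/def2-TZVP//B3LYP-D3(BJ)/def2-SVP in the gas phase, energies are told in electronic energy and a barrier is measured from the separated molecules, save where something else is named. The blind forecast that the acetyl member would have the lower barrier holds: the barrier in electronic energy above the separated molecules at ωB97M-V/def2-TZVP//B3LYP-D3(BJ)/def2-SVP in the gas phase for the methyl member, 20.7 kcal/mol, is higher than that for the acetyl member, 17.7 kcal/mol. On the size of the gap, the blind forecast of 2.5 kcal/mol for the gap by which the acetyl member would lie below the other, both barriers taken in electronic energy above the separated molecules at ωB97M-V/def2-TZVP//B3LYP-D3(BJ)/def2-SVP in the gas phase, came out 0.5 kcal/mol too small, which counts as a hit. Going from the acetyl group to the methyl group, the barrier in electronic energy above the separated molecules at ωB97M-V/def2-TZVP//B3LYP-D3(BJ)/def2-SVP in the gas phase of the methyl member lies 3.0 kcal/mol above that of the acetyl member.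

Now the two transition states. The acetyl member's is endo and s-trans, the methyl member's endo. The bond orders are of Wiberg's kind, in the IAO basis and the charges are IAO charges, at B3LYP-D3(BJ)/def2-SVP. The questions go to C9-C6, on the atom that carries the group, and then to O8-C2. The two members are about the same in the share of its change in bond order that C9-C6 has made, the share of its change in bond order that O8-C2 has made and the charge on C2, all at the transition state. At the transition state of the acetyl member, O8-C2 and C9-C6 are about equally far along.

The charges on the reacting atoms come next. The charge on C9 at the transition state of the acetyl member, -0.10 e, is more negative than that at the transition state of the methyl member, -0.03 e. At O8, the charge on O8 at the transition state of the acetyl member, -0.41 e, is more positive than that at the transition state of the methyl member, -0.44 e. The alkene end shows 0.00 e on C6 at the transition state of the acetyl member beside -0.02 e on C6 at the transition state of the methyl member.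

On where the step ends, the reaction energy in electronic energy between the separate, relaxed molecules of the two sides at ωB97M-V/def2-TZVP//B3LYP-D3(BJ)/def2-SVP in the gas phase for the acetyl member, -33.3 kcal/mol, and that for the methyl member, -33.4 kcal/mol, are about the same. Last, the barriers again: the barrier in electronic energy above the separated molecules at B3LYP-D3(BJ)/def2-SVP in the gas phase for the methyl member, 14.1 kcal/mol, is higher than that for the acetyl member, 12.2 kcal/mol.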